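We begin at the reactant end of the path, with the two molecules at the board exactly as drawn, and the whole step written out: `[CH:2]#[N+:5][NH-:1].c1coc(C[C:8]#[CH:3])n1>>c1coc(C[c:8]2[cH:2][n:5][nH:1][cH:3]2)n1`. The step drawn here, read from left to right, is a 1,3-dipolar cycloaddition of a nitrile imine to an alkyne.

Let us read the left side slowly. In `[CH:2]#[N+:5][NH-:1]`, C2 carries one hydrogen and is drawn with a triple bond to N5. N5 bears a formal positive charge and is joined by a single bond to N1, which carries one hydrogen and a formal negative charge. In `[CH:3]#[C:8]Cc1ncco1`, C3 is the terminal carbon of a triple bond to C8, and it carries one hydrogen. C8 is joined to a methylene group. That methylene group links to a five-membered ring with one oxygen and one nitrogen in it.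

Now the right side. The drawing of `c1coc(C[c:8]2[cH:2][n:5][nH:1][cH:3]2)n1` has a second five-membered ring, with two adjacent nitrogens. Going round it we meet C8, C2, N5, N1 and C3. Two bonds form, C2-C8 and N1-C3. C2-N5 and C8-C3 are drawn triple on the left, and on the right each is a bond of the new ring. C2, C3 and N1 each carry one hydrogen on both sides of the arrow, and on the right neither N5 nor N1 is drawn with a formal charge.

We need our terms for what comes next. Here the level is B3LYP-D3(BJ)/def2-SVP in the gas phase, energies are told in electronic energy and a barrier is measured from the complex of the two partners, save where something else is named. Also, the charges are IAO charges and the bond orders are of Wiberg's kind, in the IAO basis.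

Let us look at C2 and C8 on one side and at N1 and C3 on the other: 1% of the way along the stretch of the path in which the bonds change, the electronic energy at B3LYP-D3(BJ)/def2-SVP in the gas phase lies 11.2 kcal/mol above the complex of the two partners; C2-C8 measures 2.60 Å (bond order 0.07), N1-C3 measures 2.62 Å (0.08).

Where does the transition state lie? 22% of the stretch of the path in which the bonds change lies before the transition state.

How far have the bond changes come at that point? Judged by how far the bond changes have come at the transition state, 17% on average (under 40% early, over 60% late), the transition state is early; the per cent of the stretch says where it lies on the way, which is another measure. Along the path the bonds change in one stage.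

How high is the transition state? The computed climb is a 14.7 kcal/mol barrier above the complex of the two partners, in electronic energy at B3LYP-D3(BJ)/def2-SVP in the gas phase. Beside it stands a 15.0 kcal/mol barrier above the complex of the two partners, in electronic energy at ωB97M-V/def2-TZVP//B3LYP-D3(BJ)/def2-SVP in the gas phase.

What lengths and bond orders do C2-C8 and N1-C3 reach where the stretch closes? 100% of the way along the stretch of the path in which the bonds change, the electronic energy at B3LYP-D3(BJ)/def2-SVP in the gas phase lies 91.6 kcal/mol below the complex of the two partners; C2-C8 measures 1.44 Å (bond order 1.25), N1-C3 measures 1.44 Å (1.20).

The point at 100% of that stretch is not the path's end: its energy stands 9.3 kcal/mol above the minimum at the product end of the path. For the whole path the calculation gives a reaction energy that comes to -100.9 kcal/mol between the minima at the two ends of the path, in electronic energy at B3LYP-D3(BJ)/def2-SVP in the gas phase.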